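On seeing `[CH2:9]=[CH:1][O:3][CH2:2][C:4]#[C:8]CC(=O)OC` beside `[CH2:2]=[C:4]=[C:8]([CH2:9][CH:1]=[O:3])CC(=O)OC`, the forecaster thought of a shift around a ring of six atoms. The atoms are C9, C1, O3, C2, C4 and C8. As drawn, C9-C8 forms and O3-C2 breaks. The triple bond C4-C8 drops to a double bond, C2-C4 rises to a double bond, C9-C1 drops to a single bond and C1-O3 rises to a double bond. The vinyl ether thereby becomes an aldehyde and the alkyne becomes an allene. The ester group is joined to C8 through a methylene carbon and takes no part in the changes as drawn.

The forecaster reasoned that the linear alkyne carbon would have to bend before it could accept the new bond. It expected this bending to cost something extra, so that the barrier should come out somewhat above the usual range for shifts of this kind. The ester group was thought to be insulated from the reacting atoms by its methylene carbon, and the forecaster expected it to leave the barrier almost unchanged. For the geometry, the forecaster pictured a partly dissociative saddle point. It expected the cleavage of the carbon-oxygen bond to run in front of the making of the carbon-carbon bond. It therefore guessed a strongly stretched breaking bond, and it guessed a forming bond that would be somewhat longer still. The forecaster judged that both bonds would stand roughly midway between their values on the two sides, so it guessed a central position for the transition state.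

In the calculation, the path has a single stage, and the saddle point carries a single imaginary frequency of 536i cm-1. The geometry comes before the energies. The new carbon-carbon contact appears in the optimised structure as C9-C8 measuring 2.16 Å at the transition state, against C9-C8 measuring 1.52 Å at the product end of the path. The blind forecast of 2.27 Å for C9-C8 at the transition state is 0.11 Å longer than the calculated value and counts as a hit. The ether bond starts as O3-C2 measuring 1.42 Å at the reactant end of the path, and the saddle point has O3-C2 measuring 1.77 Å at the transition state. On this second distance, the forecast of 1.97 Å for O3-C2 is 0.20 Å longer than the calculated value. The motion along the imaginary mode is shared between the two bonds: of the stretching of the two forming and breaking bonds in the imaginary mode, C9-C8 makes up 43%, and of the stretching of the two forming and breaking bonds in the imaginary mode, O3-C2 makes up 57%.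

The height of the saddle point is the next question. A convention is needed for the energies: unless something else is named, an energy here is an electronic energy at ωB97X-D/def2-SVP on geometries from B3LYP-D3(BJ)/def2-SVP in the gas phase, and a barrier is counted from the reactant at its lowest located minimum. The methods spread as follows: the barrier in electronic energy above the reactant at its lowest located minimum in the gas phase, always with the saddle point and the minima on both sides as optimised at B3LYP-D3(BJ)/def2-SVP, comes to 27.2 kcal/mol at B3LYP-D3(BJ)/def2-SVP, 26.6 kcal/mol at B3LYP-D3(BJ)/def2-TZVP, 28.7 kcal/mol at PBE0-D3(BJ)/def2-SVP, 31.7 kcal/mol at ωB97M-V/def2-TZVP and 33.2 kcal/mol at ωB97X-D/def2-SVP. The continuum models act on the barrier in this way: going from the gas phase to the SMD (solvation model based on density) continuum model of toluene at B3LYP-D3(BJ)/def2-SVP, in electronic energy, moves the barrier, counted from the reactant at its lowest located minimum, by 0.5 kcal/mol, which counts as about the same, whereas going from the gas phase to the SMD (solvation model based on density) continuum model of acetonitrile at B3LYP-D3(BJ)/def2-SVP, in electronic energy, raises the barrier, counted from the reactant at its lowest located minimum, by 1.4 kcal/mol. The two sides of the step are separated by a -25.1 kcal/mol reaction energy in electronic energy between the separate, relaxed molecules of the two sides at ωB97X-D/def2-SVP//B3LYP-D3(BJ)/def2-SVP in the gas phase. The reference method of this text yields a 33.2 kcal/mol barrier in electronic energy above the reactant at its lowest located minimum at ωB97X-D/def2-SVP//B3LYP-D3(BJ)/def2-SVP in the gas phase. The blind forecast of 31.0 kcal/mol for the barrier in electronic energy above the reactant at its lowest located minimum at ωB97X-D/def2-SVP//B3LYP-D3(BJ)/def2-SVP in the gas phase lies 2.2 kcal/mol under the calculated value.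

What remains is how far the bonding has changed at the saddle point. For this, the bond orders are of Wiberg's kind, in the IAO basis and the charges are IAO charges, at B3LYP-D3(BJ)/def2-SVP. The two bonds that form and break show a bond order of 0.35 for C9-C8 at the transition state and a bond order of 0.54 for O3-C2. Around the rest of the ring the analysis finds a bond order of 1.35 for C1-O3, a bond order of 1.36 for C2-C4 and a bond order of 1.51 for C9-C1, and the former triple bond keeps a bond order of 2.35 for C4-C8. The oxygen atom carries -0.33 e on O3 at the reactant end of the path and -0.39 e on O3 at the transition state. Expressed as progress, C9-C8 has made 36% of its change in bond order, and O3-C2 has made 43% of its change in bond order. Across the pair, on average the two forming and breaking bonds stand at 39% of their change in bond order. As to the place of the saddle point along the path, the blind forecast that the transition state would be central does not hold: this is an early transition state.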